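When people quote "the barrier" for this azide and this alkyne, which number do they mean, and how high is it?

Look first at what the drawing puts on the reacting atoms: `C[Si](C)(C)[N:7]=[N+:1]=[N-:8].Fc1c(F)c(F)c([C:3]#[CH:2])c(F)c1F>>C[Si](C)(C)[n:7]1[n:1][n:8][c:3](-c2c(F)c(F)c(F)c(F)c2F)[cH:2]1`. The trimethylsilyl group sits on N7, one end of the azide. N8 is the other end and carries no group, and N1 stands in the middle. On the alkyne, C2 is the terminal carbon and bears a hydrogen, while C3 bears the pentafluorophenyl ring. N7-C2 and N8-C3 are the two bonds that form, and the product is drawn with a ring of five atoms.

The step drawn here, read from left to right, is a 1,3-dipolar cycloaddition of an azide to an alkyne.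

Before any calculation, the forecaster reasoned that the five fluorines would lower the alkyne's empty orbital toward the azide's filled orbital. It reasoned that the silyl group would raise the electron density of the dipole. The forecaster concluded that both effects should narrow the frontier gap and pull the barrier below that of a plain alkyl azide with a plain alkyne. The forecaster still expected a real cost in bending the azide and in taking both carbons out of their linear geometry at once. For the reaction energy, the forecaster reasoned that a triple bond and the azide's pi system would be traded for a ring with two new sigma bonds. It assumed that the aryl conjugation would largely stay and that the silicon-nitrogen bond would go unaffected.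

Now take the saddle point one kind of energy at a time. What follows is electronic energy at ωB97M-V/def2-TZVP on geometries from B3LYP-D3(BJ)/def2-SVP in the gas phase, with each barrier counted from the separated molecules, wherever nothing else is named. The bare electronic energy gives a 20.8 kcal/mol barrier in electronic energy above the separated molecules at ωB97M-V/def2-TZVP//B3LYP-D3(BJ)/def2-SVP in the gas phase. The blind forecast of 24.0 kcal/mol for the barrier in electronic energy above the separated molecules at ωB97M-V/def2-TZVP//B3LYP-D3(BJ)/def2-SVP in the gas phase came out 3.2 kcal/mol too high.

With zero-point energy included, the saddle point shows a 21.3 kcal/mol barrier in electronic energy with zero-point energy above the separated molecules at ωB97M-V/def2-TZVP//B3LYP-D3(BJ)/def2-SVP in the gas phase. For enthalpy, the barrier, counted from the separated molecules, moves by 0.3 kcal/mol when enthalpy takes the place of electronic energy at B3LYP-D3(BJ)/def2-SVP in the gas phase: the two values count as about the same. Harmonic free energy brings a 33.0 kcal/mol barrier in free energy (harmonic, 1 atm) above the separated molecules at ωB97M-V/def2-TZVP//B3LYP-D3(BJ)/def2-SVP in the gas phase.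

The treatment of low modes after Grimme places each vibration's entropy between that of a harmonic oscillator and that of a free rotor, nearer the rotor the softer the vibration, and it leaves zero-point energy and enthalpy harmonic. With that treatment the calculation shows a 34.8 kcal/mol barrier in free energy (low modes after Grimme, 1 atm) above the separated molecules at ωB97M-V/def2-TZVP//B3LYP-D3(BJ)/def2-SVP in the gas phase.

The standard state comes next. The harmonic treatment then shows a 31.1 kcal/mol barrier in free energy (harmonic, 1 M) above the separated molecules at ωB97M-V/def2-TZVP//B3LYP-D3(BJ)/def2-SVP in the gas phase. The treatment of low modes then shows a 33.0 kcal/mol barrier in free energy (low modes after Grimme, 1 M) above the separated molecules at ωB97M-V/def2-TZVP//B3LYP-D3(BJ)/def2-SVP in the gas phase.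

Now to where the step leads. The path ends with a reaction energy that comes to -58.3 kcal/mol in electronic energy between the minima at the two ends of the path at B3LYP-D3(BJ)/def2-SVP in the gas phase. The path also has a reaction energy that comes to -62.5 kcal/mol in electronic energy between the minima at the two ends of the path at ωB97M-V/def2-TZVP//B3LYP-D3(BJ)/def2-SVP in the gas phase. The step has a reaction energy that comes to -68.3 kcal/mol in electronic energy between the separate, relaxed molecules of the two sides at ωB97M-V/def2-TZVP//B3LYP-D3(BJ)/def2-SVP in the gas phase. The blind forecast of -57.0 kcal/mol for the reaction energy in electronic energy between the separate, relaxed molecules of the two sides at ωB97M-V/def2-TZVP//B3LYP-D3(BJ)/def2-SVP in the gas phase came out 11.3 kcal/mol too high.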